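Which bonds have to be made and broken in `C[CH:7](C)[C:2]1([N+:3](=[O:4])[O-:5])CCCC1>>C[C:7](C)=[C:2]1CCCC1.[N:3](=[O:4])[OH:5]`?

The step drawn here, read from left to right, is a five-centre loss of nitrous acid from a nitroalkane.

H7-O5 forms, while H7-C7 breaks and C2-N3 breaks. One bond is made to the oxygen O5, and the carbon atoms C7 and C2 each lose one bond.

What does the reactant consist of? It is a cyclopentane that carries a nitro group and an isopropyl group on the same ring carbon, C2.

What sits at C2? This carbon bears no hydrogen. Its four neighbours are N3, C7 and two ring methylene carbons.

What sits at C7? This is the central carbon of the isopropyl group, and it bears two methyl groups, the hydrogen H7 and C2.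

How is the nitro group drawn? N3 carries a formal positive charge and has a double bond to O4 and a single bond to O5. O5 carries a formal negative charge.

What is new in the products? In the hydrocarbon, C7-C2 rises to a double bond, and C7 bears two methyl groups and no hydrogen. The other product is nitrous acid, in which O5 bears the former H7 and N3 is neutral.

The two barriers told here count from the reactant at its lowest located minimum; in this class one molecule passes through the saddle point; all at B3LYP-D3(BJ)/def2-SVP, geometries and harmonic frequencies too, as an ideal gas at 298.15 K and 1 atm. To reach a free energy of activation the electronic barrier is corrected for zero-point energy, for thermal enthalpy and, through minus the temperature times its change, for entropy. This step's barrier is 41.6 kcal/mol in electronic energy and 35.9 kcal/mol in free energy: a correction of -5.7 kcal/mol. The entropy term alone comes to -0.6 kcal/mol: a single molecule keeps its translation and nearly all its rotation on the way to the saddle point.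

Four in five of 94 counted steps of the class show a correction from -6.4 kcal/mol to -4.5 kcal/mol, median -5.3 kcal/mol; this step's correction lies inside that range. A margin of 1.1 kcal/mol around the electronic barrier less 5.3 kcal/mol took in at least four in five of these steps: keep it for a further step. Here: 36.3 kcal/mol with the median correction, 35.9 kcal/mol by the calculation: 0.4 kcal/mol apart, inside the margin.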